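A: Look at the drawn reactants, `C[CH:5](N)[O:6][CH:4]=O` and `N[CH2:5][O:6][CH:4]=O`. In both, C5 carries an amino group, the hydrogen H5 and the oxygen O6, and O6 is bonded to the formyl carbon C4. The one change sits on C5 itself: a methyl group in one member, a second hydrogen in the other.

B: And C5 is a reacting atom?

A: Yes. C5-H5 breaks and C4-O6 breaks, while C4-H5 forms. The products are an amide, `C[C:5](N)=[O:6]` or `N[CH:5]=[O:6]`, and `[CH2:4]=O`. At the transition state the reacting atoms C5, H5, C4 and O6 make a ring of four atoms.

B: What would one expect from the structures alone?

A: The forecaster reasoned that C5 would become short of electrons as H5 leaves it as a hydride. It thought that a methyl group would support the positive charge building there. The forecaster argued that the methyl group should also stabilise the carbonyl group growing at C5, and that the transition state would share some of this help. It reasoned that the amino group would be the main donor in both members, which should limit what the methyl group adds. The forecaster expected the methyl member to have the lower barrier, and it expected the margin to be small.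

B: Give me the convention before any energy.

A: For the energies, what follows is electronic energy at B3LYP-D3/TZVP in the gas phase wherever nothing else is named, with each barrier counted from the reactant as the data set optimised it on its own. The energies are the RGD1 data set's own, at B3LYP-D3/TZVP; the set assigned each saddle point to its reaction with a trained classifier and reports no path followed from any of them at a DFT level; bond orders and charges are ours, at B3LYP-D3(BJ)/def2-SVP on the data set's geometries. On which member sits where: the blind forecast that the methyl member would have the lower barrier holds: the barrier in electronic energy at B3LYP-D3/TZVP in the gas phase (above the reactant as the data set optimised it on its own) for the methyl member, 56.8 kcal/mol, is lower than that for the hydrogen member, 62.8 kcal/mol.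

B: And the size of the gap?

A: Set side by side, the barrier in electronic energy at B3LYP-D3/TZVP in the gas phase (above the reactant as the data set optimised it on its own) of the methyl member lies 6.0 kcal/mol below that of the hydrogen member. The blind forecast of 2.0 kcal/mol for the gap by which the methyl member would lie below the other, both barriers taken in electronic energy at B3LYP-D3/TZVP in the gas phase (above the reactant as the data set optimised it on its own), came out 4.0 kcal/mol too small.

B: Then the two saddle points. What do bond orders and charges mean here?

A: Throughout, the charges are IAO charges and the bond orders are of Wiberg's kind, in the IAO basis, at B3LYP-D3(BJ)/def2-SVP on the data set's geometries. The group stands on C5. The charge on that atom is what I ask about next: the charge on C5 at the transition state of the hydrogen member, 0.25 e, is more negative than that at the transition state of the methyl member, 0.39 e.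

B: What about the other reacting atoms and the bonds?

A: Over the rest of the four-atom ring, the two members are about the same in the share of its change in bond order that C4-H5 has made, the share of its change in bond order that C5-H5 has made, the share of its change in bond order that C4-O6 has made, the charge on H5, the charge on O6 and the charge on C4, all at the transition state. For the two bonds at C4, C4-H5 and C4-O6 are about equally far along at the transition state of the hydrogen member.

B: Where does each saddle point stand between its two sides?

A: By the computed bond orders, the transition state is central in both members.

B: And the product side?

A: For the amide plus formaldehyde, the reaction energy in electronic energy at B3LYP-D3/TZVP in the gas phase (between the molecules of the two sides, each as the data set optimised it on its own) for the methyl member, 10.3 kcal/mol, is lower than that for the hydrogen member, 15.3 kcal/mol.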